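`C[S@@:3](=[O:2])[S:8][CH:6](c1cccnc1)c1cccnc1`

Question: how high is the barrier of the step below, and on which choices does that number depend? The sulfinyl sulfur S3 carries a methyl group and the oxygen O2, and it is bonded to the second sulfur S8. S8 sits on C6, and C6 holds H6 and two pyridine rings. The step as drawn is `C[S@@:3](=[O:2])[S:8][CH:6](c1cccnc1)c1cccnc1>>C[S:3][OH:2].c1cncc([C:6](c2cccnc2)=[S:8])c1`. The step drawn here, read from left to right, is a syn elimination of a thiosulfinate over five centres, giving a thiocarbonyl compound and a sulfenic acid. H6-O2 forms, and H6-C6 and S8-S3 break. C6-S8 rises to a double bond, and S3-O2 drops to a single bond. At the transition state the reacting atoms form a ring of five atoms.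

The forecaster reasoned that the long and weak sulfur-sulfur bond would cost little to stretch. It thought the long bonds around sulfur would ease the cyclic geometry. The two pyridine rings should spread the character developing at C6. The forecaster judged the sulfinyl oxygen only moderately basic and expected the hydrogen transfer to be the most demanding part. For the overall energy, the forecaster reasoned that a strong carbon-hydrogen bond and a weak sulfur-sulfur bond would be exchanged for an oxygen-hydrogen bond and a weak carbon-sulfur pi bond. Conjugation of the thiocarbonyl product with two rings should help, and two fragments from one should earn little in electronic energy. The forecaster expected the step to lie uphill.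

For the numbers, unless something else is named, an energy here is an electronic energy at ωB97M-V/def2-TZVP on geometries from B3LYP-D3(BJ)/def2-SVP in the gas phase and a barrier is counted from the reactant at its lowest located minimum. The calculation finds a 23.8 kcal/mol barrier in electronic energy above the reactant at its lowest located minimum at ωB97M-V/def2-TZVP//B3LYP-D3(BJ)/def2-SVP in the gas phase. The blind forecast of 26.0 kcal/mol for the barrier in electronic energy above the reactant at its lowest located minimum at ωB97M-V/def2-TZVP//B3LYP-D3(BJ)/def2-SVP in the gas phase proved 2.2 kcal/mol too high. Taking the minimum at the reactant end of the path as the zero, the computed profile has a 23.8 kcal/mol barrier in electronic energy above the minimum at the reactant end of the path at ωB97M-V/def2-TZVP//B3LYP-D3(BJ)/def2-SVP in the gas phase.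

The level of theory is the next choice. One set of structures, the saddle point and the minima on both sides as optimised at B3LYP-D3(BJ)/def2-SVP, gives a barrier in electronic energy above the reactant at its lowest located minimum in the gas phase of 12.6 kcal/mol at B3LYP-D3(BJ)/def2-SVP, 20.2 kcal/mol at B3LYP-D3(BJ)/def2-TZVP, 21.4 kcal/mol at M06-2X/def2-TZVP, 12.7 kcal/mol at PBE0-D3(BJ)/def2-SVP and 23.8 kcal/mol at ωB97M-V/def2-TZVP. Keeping the functional, with B3LYP-D3(BJ)/def2-SVP as the reference, B3LYP-D3(BJ)/def2-TZVP//B3LYP-D3(BJ)/def2-SVP gives a barrier, counted from the reactant at its lowest located minimum, that is 7.6 kcal/mol higher, in electronic energy in the gas phase. Changing the functional as well, with B3LYP-D3(BJ)/def2-SVP as the reference, M06-2X/def2-TZVP//B3LYP-D3(BJ)/def2-SVP gives a barrier, counted from the reactant at its lowest located minimum, that is 8.8 kcal/mol higher, in electronic energy in the gas phase. Changing the functional alone, with B3LYP-D3(BJ)/def2-SVP as the reference, PBE0-D3(BJ)/def2-SVP//B3LYP-D3(BJ)/def2-SVP moves the barrier, counted from the reactant at its lowest located minimum, by no more than 0.1 kcal/mol, in electronic energy in the gas phase: the two values count as about the same.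

What remains is where the step leads. The path ends with a reaction energy that comes to 10.5 kcal/mol in electronic energy between the minima at the two ends of the path at ωB97M-V/def2-TZVP//B3LYP-D3(BJ)/def2-SVP in the gas phase. The step has a reaction energy that comes to 15.1 kcal/mol in electronic energy between the separate, relaxed molecules of the two sides at ωB97M-V/def2-TZVP//B3LYP-D3(BJ)/def2-SVP in the gas phase. The blind forecast of 6.0 kcal/mol for the reaction energy in electronic energy between the separate, relaxed molecules of the two sides at ωB97M-V/def2-TZVP//B3LYP-D3(BJ)/def2-SVP in the gas phase proved 9.1 kcal/mol too low. The path also shows a reaction energy that comes to -1.1 kcal/mol in electronic energy between the minima at the two ends of the path at B3LYP-D3(BJ)/def2-SVP in the gas phase.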